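In `[H]/[N:8]=[CH:7]\N.O=[C:6](O)[NH2:9]>>N[CH:7]([NH:8][C:6](=O)O)[NH2:9]`, the bonds to be made are C7-N9 and N8-C6, and the bond to be broken is C6-N9. By its class are meant the steps of two public data sets, computed anew, that share its pattern of bonds formed, broken and changed in order between the same elements.

One reactant, `[H]/[N:8]=[CH:7]\N`, is formamidine. Its carbon C7 carries one hydrogen and an amino group that stands outside the reacting atoms, and a double bond joins C7 to N8, an imine nitrogen with one hydrogen of its own. The other reactant, `[NH2:9][C:6](=O)O`, is carbamic acid. Its carbon C6 bears a carbonyl oxygen, a hydroxyl group and the amino nitrogen N9, which carries two hydrogens. Both molecules are drawn neutral, and each of the two carbons has three neighbours. The step exchanges nitrogen partners between the two carbons. N9 is lost from C6 as C6-N9 breaks, and the new bond C7-N9 places it on C7. The new bond N8-C6 gives C6 the nitrogen of the other molecule. In the same step, C7-N8 drops to a single bond. No hydrogen changes its atom, and the carbonyl oxygen and the hydroxyl group stay on C6. At the saddle point the reacting atoms form a ring of four atoms, which runs through C7, N8, C6 and N9 in that order. The product is `N[CH:7]([NH2:9])[NH:8][C:6](=O)O`, a neutral molecule in which C7 now bears four single bonds: to its hydrogen, to the untouched amino group, to N9 and to N8. N8 now links C7 to C6, and C6 carries the carbamic acid's carbonyl oxygen and hydroxyl group on that new nitrogen.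

Geometries from B3LYP-D3(BJ)/def2-SVP; on them electronic energies in the gas phase, barriers from the separated molecules. -4.3 kcal/mol: by so much this step's barrier moves from B3LYP/def2-SVP, 47.6 kcal/mol, to B3LYP-D3(BJ)/def2-SVP, 43.3 kcal/mol. That move has a median of -6.7 kcal/mol in its class (106 steps computed alike) and runs from -8.1 kcal/mol to -5.1 kcal/mol in eight of ten: this step lies over the upper end of that span. For a next step of this class computed alike: add the class's median to the barrier at B3LYP/def2-SVP and allow for 1.6 kcal/mol: in eight of ten or more of these steps the sum lay that near the barrier at B3LYP-D3(BJ)/def2-SVP. For this step the sum is 40.9 kcal/mol and the barrier at B3LYP-D3(BJ)/def2-SVP 43.3 kcal/mol: 2.4 kcal/mol apart, outside the allowance; with nothing added the two barriers lie 4.3 kcal/mol apart; this step is one of the 106 steps counted.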